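Look at what the drawing tells you before anything is computed. Here is the acetyl member, `CC(=O)[C:1]1=[CH:5][C@H:6](c2ccccc2)[S:7](=O)(=O)[CH2:4]1>>CC(=O)[C:1](/[CH:5]=[CH:6]/c1ccccc1)=[CH2:4].O=[S:7]=O`, and here is the ring of the formyl member, `O=C[C:1]1=[CH:5][C@@H:6](c2ccccc2)[S:7](=O)(=O)[CH2:4]1`. What sits where? The ring has five atoms: C1, C5, C6, S7 and C4. S7 carries two oxygens, C6 carries a phenyl group, and C1 carries the carbonyl group, acetyl in one member and formyl in the other. That group is the one change.

What must happen? C6-S7 and C4-S7 break, sulfur dioxide leaves, C1-C4 rises to a double bond, C5-C6 rises to a double bond, and C1-C5 drops to a single bond. So the varied group sits on an atom that keeps its neighbours while two of its bonds change order.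

What would you expect from the structures alone? The forecaster reasoned that the formyl group would lie flat in the forming diene and keep its conjugation. It reasoned that the methyl of the acetyl group would come close to the hydrogens on C4 or C5 and twist the carbonyl slightly out of plane. The forecaster expected the effect to travel only through the developing pi system, and it expected a small gap in favour of the formyl member.

Now the energies: the level is ωB97M-V/def2-TZVP//B3LYP-D3(BJ)/def2-SVP in the gas phase and the energies are given in electronic energy, unless something else is named; a barrier is counted from the reactant at its lowest located minimum. On the order of the two members, the blind forecast that the formyl member would have the lower barrier does not hold: the barrier in electronic energy above the reactant at its lowest located minimum at ωB97M-V/def2-TZVP//B3LYP-D3(BJ)/def2-SVP in the gas phase for the formyl member, 29.9 kcal/mol, is higher than that for the acetyl member, 28.0 kcal/mol. The blind forecast of 0.8 kcal/mol for the gap by which the formyl member would lie below the other, both barriers taken in electronic energy above the reactant at its lowest located minimum at ωB97M-V/def2-TZVP//B3LYP-D3(BJ)/def2-SVP in the gas phase, came out 2.7 kcal/mol too large. How far apart do the two members sit? The calculation finds that the barrier in electronic energy above the reactant at its lowest located minimum at ωB97M-V/def2-TZVP//B3LYP-D3(BJ)/def2-SVP in the gas phase of the acetyl member lies 1.9 kcal/mol below that of the formyl member.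

Next, the transition states, and one convention for them: by bond order is meant the Wiberg bond order in the IAO basis, at B3LYP-D3(BJ)/def2-SVP. Which bond do you ask about? C4 is bonded to C1, and C6 is reached through C5. Take both carbon-sulfur distances. In the calculation, C6-S7 at the transition state of the acetyl member, 2.50 Å, is longer than C4-S7, 2.08 Å, and C6-S7 at the transition state of the formyl member, 2.49 Å, is longer than C4-S7, 2.11 Å. How far has each bond come? For the acetyl member, C6-S7 is further along than C4-S7 at the transition state of the acetyl member. For the formyl member, C6-S7 is further along than C4-S7 at the transition state of the formyl member. Set the two members side by side, and the two members are about the same in the C6-S7 distance, the C4-S7 distance, the mean share of their change in bond order that the two breaking bonds have made and the synchronicity, all at the transition state.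

Where on the path does the saddle point sit? Computed, the transition state is central in both members. And where does the step end? In the relaxed products, the reaction energy in electronic energy between the separate, relaxed molecules of the two sides at ωB97M-V/def2-TZVP//B3LYP-D3(BJ)/def2-SVP in the gas phase for the formyl member, 15.5 kcal/mol, and that for the acetyl member, 16.3 kcal/mol, are about the same.

For a final look, you can take the barriers at the level of the geometries. There, the barrier in electronic energy above the reactant at its lowest located minimum at B3LYP-D3(BJ)/def2-SVP in the gas phase for the formyl member, 15.7 kcal/mol, is higher than that for the acetyl member, 14.1 kcal/mol.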